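`CCC/[C:6](C)=[S+:1]/[O-:5].FC(F)(F)[C:8]#[CH:3]>>CCC[C@:6]1(C)[S:1][O:5][C:8](C(F)(F)F)=[CH:3]1`

`C/[C:6](C1OCCO1)=[S+:1]\[O-:5].FC(F)(F)[C:8]#[CH:3]>>C[C@@:6]1(C2OCCO2)[S:1][O:5][C:8](C(F)(F)F)=[CH:3]1`

The two reactions shown share their class: either one, taken from left to right as drawn, is a 1,3-dipolar cycloaddition of a sulfine (a thiocarbonyl oxide) to an alkyne.

Both reactions start from the same alkyne, with its triple bond between C3 and C8, a hydrogen on C3 and the trifluoromethyl group on C8, and both sulfines carry a methyl group on C6. On the left-hand side of each reaction stand two separate molecules: that alkyne and a sulfine, whose C6 is double-bonded to S1, with a positive formal charge on S1 and a negative one on O5, the oxygen bonded to S1. On the right-hand side stands one molecule with a ring of five atoms: S1, O5, C8, C3 and C6, in that order around the ring. The right-hand side has two bonds that the left-hand side lacks: C6-C3 forms, and O5-C8 forms. C6-S1 drops to a single bond, and C3-C8 drops to a double bond. No bond is lost outright, and the formal charges on S1 and O5 are gone. The one group that changes is the second substituent on C6. In the propyl member it is an open chain of three carbons, joined to C6 by its end carbon. In the 1,3-dioxolan-2-yl member it is a ring of five atoms, two oxygens and three carbons, joined to C6 by the carbon between the two oxygens. In both members the group sits directly on C6, an atom whose bonds change, on each side of the reaction.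

The reaction energies compared are electronic ones, for the gas phase; lower means further towards the negative; at 1.0 kcal/mol or less apart, two reaction energies are too close to call; the same structures, those optimised at B3LYP-D3(BJ)/def2-SVP, are used at both levels; both reaction energies are defined alike: the difference between the separate, relaxed molecules of the two sides, with the left-hand side subtracted.

At B3LYP/def2-SVP the reaction energy of the propyl member is -57.1 kcal/mol and that of the 1,3-dioxolan-2-yl member -61.4 kcal/mol: the 1,3-dioxolan-2-yl member is lower in reaction energy by 4.3 kcal/mol.

The propyl member's reaction energy at B3LYP-D3(BJ)/def2-SVP amounts to -63.7 kcal/mol, the 1,3-dioxolan-2-yl member's to -68.2 kcal/mol; the 1,3-dioxolan-2-yl member's reaction energy is the lower of the two, by 4.5 kcal/mol.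

Run the 1,3-dioxolan-2-yl member's reaction forwards and the propyl member's backwards, on paper: the energy of that exchange is the 1,3-dioxolan-2-yl member's reaction energy less the propyl member's.

Between B3LYP/def2-SVP and B3LYP-D3(BJ)/def2-SVP the shifts in reaction energy are -6.6 kcal/mol for the propyl member, -6.8 kcal/mol for the 1,3-dioxolan-2-yl member: the difference goes from -4.3 kcal/mol to -4.5 kcal/mol, a change of 0.2 kcal/mol.

For 566 pairs from 461 reactions of the class, signs aside, the median is 8.4 kcal/mol for a reaction energy's shift and 0.7 kcal/mol for a difference's change, and 1.3 kcal/mol bounds the change in eight pairs out of ten; ranking is possible at B3LYP/def2-SVP for 429 pairs: at B3LYP-D3(BJ)/def2-SVP the ranking comes out the same in 390, opposite in 1, too close to call in 38; this pair was itself counted.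

For a pair of the class that was not counted, the difference at B3LYP/def2-SVP is kept as the estimate at B3LYP-D3(BJ)/def2-SVP, with 1.3 kcal/mol either way covering eight cases out of ten; the lower member stays the lower in 390 of 429 pairs that can be ranked; one reaction energy alone shifts by 8.4 kcal/mol in the median, at least double the 0.7 kcal/mol of a difference; the 1.3 kcal/mol reflects how the differences scatter, not how accurate either level is.

This pair's own difference changes by 0.2 kcal/mol between the two settings, within the rule's 1.3 kcal/mol; the ranking is the same both times: the 1,3-dioxolan-2-yl member lies lower at B3LYP/def2-SVP and at B3LYP-D3(BJ)/def2-SVP.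

How often such an estimate holds was counted on some computed cases of the class; for further cases it may hold less often.

A basis as small as def2-SVP describes oxidised sulfur poorly. On the same geometries the more reliable ωB97M-V/def2-TZVP gives reaction energies of -52.7 kcal/mol for the propyl member and -56.9 kcal/mol for the 1,3-dioxolan-2-yl member.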